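The question is how high the barrier of `CC(=O)[C:9]#[N+:4][N-:8]C.CCOC(=O)[C:2]#[CH:1]>>CCOC(=O)[c:2]1[c:9](C(C)=O)[n:4][n:8](C)[cH:1]1` lies and what its transition state looks like.

The forecaster reasoned from the structures that the ester group on C2 should make C1, the terminal carbon of the triple bond, the electrophilic site. As drawn, from left to right, this step is a 1,3-dipolar cycloaddition of a nitrile imine to an alkyne. Partner A is `C[N-:8][N+:4]#[C:9]C(C)=O`, which bears N4, N8 and C9, and partner B is `[CH:1]#[C:2]C(=O)OCC`, which bears C1 and C2. In partner A, C9 is triply bonded to N4, and N4 is bonded to N8. In partner B, C2 is triply bonded to C1. C9 carries the acetyl group, N8 carries the methyl group, C2 carries the ester group and C1 carries a hydrogen. Two bonds form, C9-C2 and N8-C1, and they close a five-membered ring that contains N4. As drawn, no bond breaks.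

The forecaster reasoned that the acetyl group on C9 should make the dipole a somewhat poorer donor, and that the methyl group on N8 should push density onto that nitrogen. It reasoned that the nucleophilic N8 would bond to the electrophilic C1, and that C9-C2 would join two substituted carbons at an added cost. The forecaster expected that cost to raise the barrier on top of the penalty for joining two molecules. The forecaster judged that N8-C1 should be the shorter forming bond at the transition state, and that C9-C2 should stay the longer one. The forecaster concluded that a strongly exergonic ring closure should place the transition state early, with both forming bonds still long and both molecules only modestly distorted.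

Energies come first. The level is B3LYP-D3(BJ)/def2-TZVP//B3LYP-D3(BJ)/def2-SVP in the gas phase, the energies are given in free energy (harmonic, 1 atm) and a barrier is counted from the separated molecules, unless something else is named. The path in the calculation has a single imaginary frequency of 325i cm-1, and the path runs in one stage. To reach the ring, the two molecules must pass a 16.4 kcal/mol barrier in free energy (harmonic, 1 atm) above the separated molecules at B3LYP-D3(BJ)/def2-TZVP//B3LYP-D3(BJ)/def2-SVP in the gas phase. The blind forecast of 21.0 kcal/mol for the barrier in free energy (harmonic, 1 atm) above the separated molecules at B3LYP-D3(BJ)/def2-TZVP//B3LYP-D3(BJ)/def2-SVP in the gas phase was 4.6 kcal/mol too high. Closing the ring then brings a reaction energy that comes to -87.6 kcal/mol in free energy (harmonic, 1 atm) between the separate, relaxed molecules of the two sides at B3LYP-D3(BJ)/def2-TZVP//B3LYP-D3(BJ)/def2-SVP in the gas phase.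

Next come the frontier orbitals of the two molecules. Partner A has the HOMO of partner A at -6.5 eV at B3LYP-D3(BJ)/def2-SVP and the LUMO of partner A at -1.6 eV at B3LYP-D3(BJ)/def2-SVP. Partner B has the HOMO of partner B at -7.8 eV at B3LYP-D3(BJ)/def2-SVP and the LUMO of partner B at -1.3 eV at B3LYP-D3(BJ)/def2-SVP. The gap from the HOMO of partner A to the LUMO of partner B at B3LYP-D3(BJ)/def2-SVP, 5.1 eV, is smaller than the gap from the HOMO of partner B to the LUMO of partner A at B3LYP-D3(BJ)/def2-SVP, 6.2 eV.

Then the geometry of the saddle point, starting from the bond between the two substituted carbons. The optimised structure has C9-C2 at 2.38 Å at the transition state. The forecast of 2.40 Å for C9-C2 was 0.02 Å too long, which counts as a hit. The bond to the nitrogen terminus comes next, and the same structure has N8-C1 at 2.37 Å. The forecast of 2.25 Å for N8-C1 was 0.12 Å too short, which counts as a hit. The finished ring has C9-C2 at 1.43 Å at the product end of the path and N8-C1 at 1.36 Å.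

How does the imaginary mode divide between the two forming bonds? C9-C2 makes up 66% of the stretching of the two forming bonds in the imaginary mode, and N8-C1 makes up 34% of the stretching of the two forming bonds in the imaginary mode.

The electronic structure of the saddle point remains. By bond order is meant the Wiberg bond order in the IAO basis, by charge the IAO charge, at B3LYP-D3(BJ)/def2-SVP. How much charge has moved between the two molecules by then? Partner A has given up 0.06 e of charge at the transition state, and partner B has taken up 0.06 e of charge at the transition state.

What do the bonds look like at this point? The new bonds appear with a C9-C2 bond order of 0.19 at the transition state and an N8-C1 bond order of 0.20. The bonds already present in the two molecules appear with an N4-N8 bond order of 1.51, a C9-N4 bond order of 2.03 and a C2-C1 bond order of 2.62.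

How far have the new bonds come? The structure has a synchronicity of 0.99 at the transition state, and N8-C1 and C9-C2 are about equally far along at the transition state. The two forming bonds have made 15% of their change in bond order on average at the transition state. The blind forecast that the transition state would be early holds: the saddle point is early.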